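`C/[N:5]=[N+:7](\C)[N-:4]C(=O)C(F)(F)F.c1ccc([C:2]#[CH:1])nc1>>C[N:5]1[N:7](C)[N:4](C(=O)C(F)(F)F)[C:2](c2ccccn2)=[CH:1]1`

`C/[N:5]=[N+:7](\C)[N-:4]C(=O)C(F)(F)F.CC(C)[C:2]#[CH:1]>>CC(C)[C:2]1=[CH:1][N:5](C)[N:7](C)[N:4]1C(=O)C(F)(F)F`

The pair shown is made of two reactions of a single class: from left to right as drawn, a 1,3-dipolar cycloaddition of an azimine to an alkyne each time.

The 2-pyridyl member and the isopropyl member have the same azimine on the left-hand side, a chain of three nitrogen atoms: N5, N7 and N4. N5 carries a methyl group and is double-bonded to N7. N7 carries a second methyl group and a formal positive charge. N4 carries a trifluoroacetyl group and a formal negative charge. Beside the azimine stands, in each member, a terminal alkyne, with a hydrogen on C1 and the varied group on C2. The right-hand side of each reaction holds one neutral molecule with a ring of five atoms: N5, N7, N4, C2 and C1. Two bonds form, N5-C1 and N4-C2. N5-N7 drops to a single bond, and C1-C2, a triple bond on the left-hand side, is a double bond on the right-hand side. The formal charges on N7 and N4 are gone. The one group that is changed is the substituent on C2. In the 2-pyridyl member it is a pyridine ring, joined through the ring carbon next to its nitrogen; in the isopropyl member it is a saturated three-carbon group, joined through its central carbon. On both sides of each reaction this group sits directly on C2, an atom whose bonds change. On the right-hand side, C2 is bonded to this group, to N4 and to C1.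

The level B3LYP-D3(BJ)/def2-SVP and electronic energy are common to the four reaction energies; a reaction energy is, for both members, the difference between the separate, relaxed molecules of the two sides, left-hand side subtracted from right-hand side; in the solvent model no structure is relaxed again: reactants and products stand as optimised in the gas phase; reaction energies are ranked with their signs, the more negative being the lower, and not ranked at 1.0 kcal/mol or less apart.

The reaction energies in the gas phase are -68.4 kcal/mol (the 2-pyridyl member) and -66.4 kcal/mol (the isopropyl member), so that the 2-pyridyl member lies 2.0 kcal/mol lower.

For the reaction energy in a conductor-like polarizable continuum model of toluene the calculation returns -62.8 kcal/mol for the 2-pyridyl member and -61.2 kcal/mol for the isopropyl member; the 2-pyridyl member's reaction energy is the lower of the two, by 1.6 kcal/mol.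

On paper, the isopropyl member's reaction forwards and the 2-pyridyl member's backwards add up to an exchange, whose energy is the isopropyl member's reaction energy less the 2-pyridyl member's.

The shifts from the gas phase to the conductor-like model of toluene are +5.6 kcal/mol (the 2-pyridyl member) and +5.2 kcal/mol (the isopropyl member); the difference was +2.0 kcal/mol and becomes +1.6 kcal/mol: a change of 0.4 kcal/mol.

For 570 pairs from 377 reactions of the class, by size, reaction energies shift by 3.7 kcal/mol in the median and differences change by 0.8 kcal/mol; eight in ten differences change by no more than 1.7 kcal/mol; a lower member can be named in the gas phase in 447 pairs: in the conductor-like model of toluene the same member is lower in 423, the other in none, and the call is too close in 24; this pair was itself counted.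

In the case of one more pair from this class, take the difference as it stands in the gas phase and use that value in the conductor-like model of toluene: eight pairs out of ten stay within 1.7 kcal/mol; in 423 of the 447 ranked pairs the lower member stays the same; single reaction energies are shifted at least twice as much, 3.7 kcal/mol against 0.8 kcal/mol in the median; agreement between the two settings is counted; the accuracy of the continuum model is a separate matter.

For this pair the rule is off by 0.4 kcal/mol, a miss within the 1.7 kcal/mol that covers eight pairs in ten; in the gas phase as in the conductor-like model of toluene, the lower reaction energy belongs to the 2-pyridyl member.

How often such an estimate holds was counted on some computed cases of the class; for further cases it may hold less often.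

B3LYP-D3(BJ)/def2-SVP puts the gas-phase reaction energies too low: on the same geometries ωB97M-V/def2-TZVP gives -64.6 kcal/mol for the 2-pyridyl member and -63.3 kcal/mol for the isopropyl member.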